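`COC[N:4]=[N+:9]=[N-:6].COC(=O)OC[C:7]#[CH:8]>>COC[n:4]1[n:9][n:6][c:7](COC(=O)OC)[cH:8]1`

`COC[N:4]=[N+:9]=[N-:6].FC(F)(F)C[C:7]#[CH:8]>>COC[n:4]1[n:9][n:6][c:7](CC(F)(F)F)[cH:8]1`

Read from left to right, both reactions drawn here are of one class: each is a 1,3-dipolar cycloaddition of an azide to an alkyne.

One group separates the two structures: the substituent on the methylene of the alkyne, methoxycarbonyloxy in the methoxycarbonyloxy member and trifluoromethyl in the trifluoromethyl member. The azide is the same molecule in both, methoxymethyl azide, with N4 bonded to the methoxymethyl carbon, N9 in the centre of the chain and N6 at its end. Each alkyne is terminal: C8 carries the hydrogen, and C7 carries the methylene. In both members two new bonds form, N4-C8 and N6-C7, and no bond breaks: N4, N9 and N6 stay linked in their chain, and C7 stays bonded to C8. The changed group stands on neither C7 nor C8. The methylene lies next to C7, and the group is attached to that methylene, one atom further off from the reacting atoms; in the methoxycarbonyloxy member an oxygen makes that attachment, in the trifluoromethyl member a carbon bearing three fluorines. Each product is a triazole, a ring of five atoms, three of them nitrogen. In it, N4 keeps the methoxymethyl group, C8 keeps its hydrogen, and C7 holds the methylene with the changed group.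

The barriers are given in electronic energy, in the gas phase; at 1.0 kcal/mol or less a gap counts as too close to call; either member's barrier starts from the separated molecules; the energies at both levels rest on the geometries optimised at B3LYP-D3(BJ)/def2-SVP. The barriers at M06-2X/def2-TZVP are 19.2 kcal/mol for the methoxycarbonyloxy member and 20.7 kcal/mol for the trifluoromethyl member; between the two lies a gap of 1.5 kcal/mol, the methoxycarbonyloxy member being the lower. The methoxycarbonyloxy member's barrier stands at 16.9 kcal/mol and the trifluoromethyl member's at 18.2 kcal/mol at ωB97M-V/def2-TZVP; the methoxycarbonyloxy member's is the lower by 1.3 kcal/mol. With the change of level the methoxycarbonyloxy member's barrier moves by -2.3 kcal/mol and the trifluoromethyl member's by -2.5 kcal/mol; with its sign, as the trifluoromethyl member's barrier less the methoxycarbonyloxy member's, the gap reads +1.5 kcal/mol and then +1.3 kcal/mol: a move of 0.2 kcal/mol. Taking the counted pairs of the class together, 420 pairs of 327 reactions, a gap moves by 0.1 kcal/mol in the median where a barrier moves by 2.6 kcal/mol (sizes alone), and by 0.3 kcal/mol or less in eight pairs of ten; of the 229 pairs whose gap is called at M06-2X/def2-TZVP, the order at ωB97M-V/def2-TZVP is the same in 217, the reverse in none and too close to call in 12; this pair is among those counted. For a further pair of this class, what the gap is at M06-2X/def2-TZVP serves as the estimate at ωB97M-V/def2-TZVP, and eight of ten stay within 0.3 kcal/mol of that; a single barrier is another matter: its median move, 2.6 kcal/mol, is at least twice the gap's, 0.1 kcal/mol; what is counted is what the change of level does to a pair's gap, not the error of either level. This pair's gap moves by 0.2 kcal/mol, within the allowance of 0.3 kcal/mol; the pair's order holds: the methoxycarbonyloxy member has the lower barrier at M06-2X/def2-TZVP and at ωB97M-V/def2-TZVP.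

How often such an estimate holds was counted on some computed cases of the class; for further cases it may hold less often.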